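`[H]/N=[C:3](/[CH:4]=[CH:5]\N)[C:8](C)(C)[CH3:1]`

C3 of the starting material is an imine carbon; it carries a tert-butyl group through C8 and a vinyl arm through C4, and that arm ends at C5, which bears an amino group. The reaction as drawn: `[H]/N=[C:3](/[CH:4]=[CH:5]\N)[C:8](C)(C)[CH3:1]>>C[C:8](C)=[CH2:1].N=[C:3]=[CH:4][CH2:5]N`. The class of this step gathers steps that start from one molecule, drawn from two public data sets and recomputed at one level, in each of which, as here, a carbon-hydrogen bond forms, a carbon-carbon bond breaks, a carbon-hydrogen bond breaks, two carbon-carbon single bonds become double bonds and a carbon-carbon double bond becomes a single bond. Of a structure only the changing bonds, and which of them have an atom in common, decide on membership; 10 non-hydrogen atoms is the largest member's size.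

C8 is a quaternary carbon, joined to C3, to C1 and to two other methyl groups. C1 is one of the three methyl carbons of the tert-butyl group, and H1 is one of its three hydrogens. C4 and C5 each carry one hydrogen; C3-C4 is drawn as a single bond and C4-C5 as a double bond. One molecule gives two. C1-H1 breaks and C5-H1 forms. C8-C3 breaks, which cuts the tert-butyl carbon from the imine carbon. C8-C1 rises to a double bond, C3-C4 rises to a double bond, and C4-C5 drops to a single bond. At the saddle point the reacting atoms C1, H1, C5, C4, C3 and C8 form a ring of six atoms. The products are isobutene, where C8 bears its two methyl groups and a methylene end at C1, and a ketenimine, where C3 bears two double bonds, to nitrogen and to C4, and C5 bears two hydrogens beside its amino group.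

The two barriers are taken from the minimum at the reactant end of the path; one level serves throughout, B3LYP-D3(BJ)/def2-SVP, for geometries and harmonic frequencies too; free energies are for an ideal gas at 1 atm, 298.15 K; in this class one molecule passes through the saddle point. Zero-point energy, thermal enthalpy and entropy all change on the way up; the first two changes, and minus the temperature times the third, make the electronic barrier a free energy of activation. A correction of -6.5 kcal/mol leads from this step's barrier of 65.7 kcal/mol in electronic energy to 59.2 kcal/mol in free energy. -0.6 kcal/mol is the entropy term by itself: translation and nearly all rotation of the single molecule carry through to the saddle point unchanged. In the 41 steps counted for this class the median correction is -3.9 kcal/mol, four in five from -5.4 kcal/mol to -2.7 kcal/mol; this step's correction lies under that range. On a further step of the class take 3.9 kcal/mol off the electronic barrier and keep a margin of 1.5 kcal/mol: that held in at least four of five counted steps. Checked on this step itself: 61.8 kcal/mol from the rule, 59.2 kcal/mol from the calculation, a distance of 2.6 kcal/mol, outside the margin.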